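Two molecules stand at the start of this case. In `CC[C:5]#[N+:3][CH2-:4]` an ethyl group sits on C5, the carbon triply bonded to N3. On the other side of N3 lies C4, a methylene carbon with the formal negative charge, while the formal positive charge stands on N3. C4 bears two hydrogens and no carbon substituent. The second molecule is `FC(F)[C:9]1=[CH:8]CCC1`. Its ring has five carbon atoms and one double bond. That double bond joins C9 to C8. C9 carries the difluoromethyl group and a ring methylene, and C8 carries one hydrogen and a ring methylene. The two fluorine atoms stand on the carbon next to C9, and no fluorine stands on a ring atom.

The ends C4 and C5 can meet the ends of the double bond in two ways. Both ways build a new ring from the same atoms, and they differ in which end meets which ring carbon. The difluoromethyl-bearing carbon at substituted carbon path, `CC[C:5]#[N+:3][CH2-:4].FC(F)[C:9]1=[CH:8]CCC1>>CC[C:5]1=[N:3][CH2:4][C@H:8]2CCC[C@@:9]12C(F)F`, forms C5-C9 and C4-C8 and ends in `CCC1=NC[C@H]2CCC[C@@]12C(F)F`. The difluoromethyl-bearing carbon at unsubstituted carbon path, `CC[C:5]#[N+:3][CH2-:4].FC(F)[C:9]1=[CH:8]CCC1>>CC[C:5]1=[N:3][CH2:4][C@:9]2(C(F)F)CCC[C@H:8]12`, forms C5-C8 and C4-C9 and ends in `CC[C:5]1=[N:3][CH2:4][C@:9]2(C(F)F)CCC[C@H:8]12`. The substituted carbon of these names is C5, and the unsubstituted one is C4. On either path C9-C8 drops to a single bond and N3-C5 drops from a triple to a double bond.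

The forecaster reasoned that C4 would be the nucleophilic end of the dipole and that C5 would be the comparatively electrophilic end, but was probably mistaken, as the nucleophilic end of a simple nitrile ylide is usually the nitrile carbon, here C5. It reasoned that the difluoromethyl group would make the ring double bond slightly electron poor, and that C8 would then be the site most receptive to a nucleophilic carbon. On its view of the dipole, the forecaster judged that C4 meeting C8 would be the matched polarity and that C5 meeting C8 would be the mismatched one. It argued that the bond from C4 would lead and that its electronic matching would outweigh the cost of bringing two substituted carbons together at C5-C9. The forecaster expected that the difluoromethyl-bearing carbon at substituted carbon path would have the lower barrier.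

Unless something else is named, barriers are counted from the separated molecules and given in electronic energy, in the gas phase, at ωB97M-V/def2-TZVP//B3LYP-D3(BJ)/def2-SVP. The blind forecast that the difluoromethyl-bearing carbon at substituted carbon path would have the lower barrier does not hold: the barrier in electronic energy above the separated molecules at ωB97M-V/def2-TZVP//B3LYP-D3(BJ)/def2-SVP in the gas phase on the difluoromethyl-bearing carbon at substituted carbon path, 3.7 kcal/mol, and that on the difluoromethyl-bearing carbon at unsubstituted carbon path, 4.2 kcal/mol, are about the same. Between the two transition states, the barrier in electronic energy above the separated molecules at ωB97M-V/def2-TZVP//B3LYP-D3(BJ)/def2-SVP in the gas phase of the difluoromethyl-bearing carbon at unsubstituted carbon path and that of the difluoromethyl-bearing carbon at substituted carbon path lie 0.5 kcal/mol apart, which counts as about the same. The difluoromethyl-bearing carbon at substituted carbon path and the difluoromethyl-bearing carbon at unsubstituted carbon path lie too close to name a winner.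

The bonds themselves come next, and bond orders are Wiberg bond orders in the IAO basis and charges are IAO charges, at B3LYP-D3(BJ)/def2-SVP. The transition state is early in both paths. On the progress of the new bonds, at the transition state of the difluoromethyl-bearing carbon at substituted carbon path, C4-C8 and C5-C9 are about equally far along. In the rival case, at the transition state of the difluoromethyl-bearing carbon at unsubstituted carbon path, C5-C8 and C4-C9 are about equally far along. The two paths are about the same in the mean share of their change in bond order that the two forming bonds have made, the charge on C5 and the synchronicity, all at the transition state.

The atom-by-atom charges give a closer view of each saddle point. The calculation places a charge of -0.27 e on C4 at the transition state of the difluoromethyl-bearing carbon at substituted carbon path, beside a charge of -0.16 e on C8 and a charge of -0.05 e on C9. The rival path carries a charge of -0.25 e on C4 at the transition state of the difluoromethyl-bearing carbon at unsubstituted carbon path, with a charge of -0.14 e on C8 and a charge of -0.08 e on C9.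

Now the reaction energies. The reaction energy in electronic energy between the separate, relaxed molecules of the two sides at ωB97M-V/def2-TZVP//B3LYP-D3(BJ)/def2-SVP in the gas phase on the difluoromethyl-bearing carbon at substituted carbon path, -79.6 kcal/mol, is higher than that on the difluoromethyl-bearing carbon at unsubstituted carbon path, -80.8 kcal/mol. For these two transition states, the barrier in electronic energy above the separated molecules at B3LYP-D3(BJ)/def2-SVP in the gas phase on the difluoromethyl-bearing carbon at substituted carbon path, -0.2 kcal/mol, and that on the difluoromethyl-bearing carbon at unsubstituted carbon path, 0.6 kcal/mol, are about the same.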